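The ring of the reacting atoms at the saddle point of `CC(=O)[CH:8]=[N+:5]=[N-:7].C/[CH:1]=[CH:3]/C1OCCO1>>CC(=O)[C@H:8]1[N:5]=[N:7][C@H:1](C)[C@H:3]1C1OCCO1` has five members: C8, N5, N7, C1 and C3. The step drawn here, read from left to right, is a 1,3-dipolar cycloaddition of a diazo compound to an alkene.

On the left, C8, N5 and N7 form the diazo chain with N7 at its end, and C8 also bears the carbonyl group. In the other partner, C1 and C3 are the two alkene carbons: C1 bears a methyl group, and C3 bears the ring with two oxygen atoms. Two bonds form, C8-C3 and N7-C1. As drawn, C8-N5 drops to a single bond and C3-C1 drops to a single bond, while the product keeps N5 and N7 doubly bonded inside its new ring. The transition state is s-trans: the oxygen of the carbonyl group on C8 stands on the side of its bond to C8 away from the double bond C8-N5.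

The saddle point and the minima on both sides were optimised at B3LYP-D3(BJ)/def2-SVP. The two other levels discussed, PBE0-D3(BJ)/def2-TZVP and ωB97X-D/6-311+G(d,p), are single points on those geometries. How high is the barrier at each of the three levels? What reaction energy does each one assign to the step? And how far does each single-point value lie from the value at the geometry's own level?

The level is B3LYP-D3(BJ)/def2-SVP in the gas phase, the energies are given in electronic energy and a barrier is counted from the complex of the two partners, unless something else is named. For the barrier, the optimisation level itself gives a barrier of 22.0 kcal/mol at B3LYP-D3(BJ)/def2-SVP in the gas phase, in electronic energy, above the complex of the two partners. The first single point gives a barrier of 22.3 kcal/mol at PBE0-D3(BJ)/def2-TZVP//B3LYP-D3(BJ)/def2-SVP in the gas phase, in electronic energy, above the complex of the two partners. The second single point gives a barrier of 25.2 kcal/mol at ωB97X-D/6-311+G(d,p)//B3LYP-D3(BJ)/def2-SVP in the gas phase, in electronic energy, above the complex of the two partners.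

Now the reaction energies. The optimisation level itself returns a -20.9 kcal/mol reaction energy at B3LYP-D3(BJ)/def2-SVP in the gas phase, in electronic energy, between the minima at the two ends of the path. The first single point returns a -26.9 kcal/mol reaction energy at PBE0-D3(BJ)/def2-TZVP//B3LYP-D3(BJ)/def2-SVP in the gas phase, in electronic energy, between the minima at the two ends of the path. The second single point returns a -27.7 kcal/mol reaction energy at ωB97X-D/6-311+G(d,p)//B3LYP-D3(BJ)/def2-SVP in the gas phase, in electronic energy, between the minima at the two ends of the path.

That leaves the shifts of the barrier, taken in the same order. In electronic energy in the gas phase, the change from B3LYP-D3(BJ)/def2-SVP to PBE0-D3(BJ)/def2-TZVP//B3LYP-D3(BJ)/def2-SVP moves the barrier, counted from the complex of the two partners, by 0.3 kcal/mol: the two values count as about the same. For the second single point, in electronic energy in the gas phase, the change from B3LYP-D3(BJ)/def2-SVP to ωB97X-D/6-311+G(d,p)//B3LYP-D3(BJ)/def2-SVP raises the barrier, counted from the complex of the two partners, by 3.2 kcal/mol.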